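`COc1cccc([C:8]2=[CH:9][CH2:2][S:3][CH:5]=[CH:4]2)c1`

Bonds to sort out: no two atoms that start apart get joined, and S3-C2 is the one bond to break, in the reaction as drawn: `COc1cccc([C:8]2=[CH:9][CH2:2][S:3][CH:5]=[CH:4]2)c1>>COc1cccc(/[C:8]([CH:9]=[CH2:2])=[CH:4]/[CH:5]=[S:3])c1`. The step drawn here, read from left to right, is a six-electron ring opening of a 2H-thiopyran, in which the bond from sulfur to the saturated ring carbon breaks, to an open-chain thiocarbonyl compound with a cis middle double bond.

Left side: a six-membered ring of one sulfur and five carbons, carrying an aryl substituent. In it, C8 is double-bonded to C9 and C5 is double-bonded to C4, while S3 sits between C2 and C5 with single bonds to both. Right side: an open chain with S3 at one end and C2 at the other, and three double bonds alternating with two single bonds along it. Taking the changes bond by bond, C2-C9 rises to a double bond, C8-C4 rises to a double bond, and S3-C5 rises to a double bond. C9-C8 drops to a single bond, and C4-C5 drops to a single bond. At the reacting atoms, C8 carries a methoxyphenyl ring, joined through the ring carbon meta to the methoxy group, and has no hydrogen. C2 has two hydrogens and ends up as a methylene end. C9, C4 and C5 have one hydrogen each. S3 has no substituent, and on the right it is the terminal atom of the chain.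

The energies are electronic, in the gas phase; both levels are run on one set of geometries, from B3LYP-D3(BJ)/def2-SVP; a reaction energy is the difference between the reactant and the product, each at its lowest located minimum. This step's reaction energy is 12.8 kcal/mol at B3LYP/def2-SVP and 14.1 kcal/mol at B3LYP-D3(BJ)/def2-SVP: the reaction energy shifts by +1.3 kcal/mol. In this class, with 290 steps counted, the shift has its median at +2.7 kcal/mol; +1.4 kcal/mol to +4.0 kcal/mol holds eight of ten; among those counted, this step lies under that span. On a further step of the class, add 2.7 kcal/mol to its reaction energy at B3LYP/def2-SVP to estimate the one at B3LYP-D3(BJ)/def2-SVP, allowing 1.3 kcal/mol, as far as that span reaches from the median; the margin tells how well the one level can stand in for the other in this class, not how accurate either is. On this step: 12.8 kcal/mol plus 2.7 kcal/mol gives 15.5 kcal/mol; the calculation at B3LYP-D3(BJ)/def2-SVP has 14.1 kcal/mol, 1.4 kcal/mol away, outside the margin.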